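Study notes on one step, drawn as `C[C@@H:4](c1ccoc1)[OH:1].FC[CH:7]=[O:8]>>C[C:4](c1ccoc1)=[O:1].FC[CH2:7][OH:8]`.

The forecaster thought of both hydrogens moving through one cyclic transition state. The forecaster reasoned that no catalyst or metal would hold the two oxygens together. It expected H4-C4 to stretch a long way before H4-C7 gave anything back. It reasoned that this stretching would be the main cost of the step. The forecaster expected the furan ring and the methyl group on C4 to ease that cost somewhat. It also expected the fluoromethyl group beside C7 to make C7 a better acceptor of H4. It guessed a figure for the barrier from that balance. The forecaster judged the overall change to be close to thermoneutral, so the transition state should sit near the middle of the path. For H1 the forecaster pictured a nearly shared position between O1 and O8. It expected H1 to stay a little closer to O1 than to O8. It guessed a length for each of those two bonds from that picture.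

The step drawn here, read from left to right, is an uncatalysed transfer of two hydrogens from an alcohol to a carbonyl group.

Partner A is `C[C@H:4]([OH:1])c1ccoc1`, which bears O1, H4, C4 and H1, and partner B is `[O:8]=[CH:7]CF`, which bears C7 and O8. In partner A, C4 carries a methyl group, the furan ring, O1 and H4, and O1 carries H1. In partner B, C7 carries a fluoromethyl group and is double-bonded to O8. Reading across the arrow, H4 moves from C4 to C7 and H1 moves from O1 to O8, so two bonds form and two break. C4-O1 rises to a double bond and C7-O8 drops to a single bond.

Now to the calculation. Its saddle point has a single imaginary frequency of 1306i cm-1. Start with the hydrogen on oxygen. The O1-H1 bond starts from an O1-H1 distance of 0.97 Å at the reactant end of the path. The saddle point has an O1-H1 distance of 1.13 Å at the transition state. The forecast of 1.15 Å for O1-H1 was 0.02 Å too long, which counts as a hit. On the receiving oxygen, the new bond settles at an H1-O8 distance of 0.97 Å at the product end of the path. Back at the saddle point, the same pair of atoms shows an H1-O8 distance of 1.28 Å at the transition state. The forecast of 1.25 Å for H1-O8 was 0.03 Å too short, which counts as a hit. For the hydrogen moving between the two carbons, the optimised structure has an H4-C4 distance of 1.37 Å beside an H4-C7 distance of 1.31 Å.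

How far has each bond moved by this point? Bond orders are Wiberg bond orders in the IAO basis and charges are IAO charges, at B3LYP-D3(BJ)/def2-SVP. On the side of the two breaking bonds, the bond order of H4-C4 at the transition state, 0.43, is smaller than that of O1-H1, 0.52. On the side of the two forming bonds, the bond order of H1-O8 at the transition state, 0.36, is smaller than that of H4-C7, 0.48. The two carbon-oxygen bonds stand at C4-O1 with a bond order of 1.24 at the transition state and C7-O8 with a bond order of 1.33. The four forming and breaking bonds have made 46% of their change in bond order on average, with a synchronicity of 0.91 at the transition state. The blind forecast that the transition state would be central holds: the saddle point is central. Along the path the bonds change in one stage, and along the path H4-C4 and O1-H1 change together. H4-C4 and H4-C7 are about equally far along at the transition state. Likewise for the other hydrogen, at the transition state, H1-O8 and O1-H1 are about equally far along.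

Charges on the two carbons, for the record. The calculation starts from C4 with a charge of 0.12 e at the reactant end of the path and arrives at C4 with a charge of 0.28 e at the transition state. For the other carbon the pair is C7 with a charge of 0.28 e at the reactant end of the path and C7 with a charge of 0.12 e at the transition state.

Turning to energies, here the level is ωB97M-V/def2-TZVP//B3LYP-D3(BJ)/def2-SVP in the gas phase, energies are told in electronic energy and a barrier is measured from the complex of the two partners, save where something else is named. On the frontier orbitals, the gap from the HOMO of partner B to the LUMO of partner A at B3LYP-D3(BJ)/def2-SVP, 7.7 eV, is larger than the gap from the HOMO of partner A to the LUMO of partner B at B3LYP-D3(BJ)/def2-SVP, 5.0 eV. On the cost of reshaping the two molecules, the electronic distortion energy of partner B at B3LYP-D3(BJ)/def2-SVP in the gas phase, 14.3 kcal/mol, is smaller than that of partner A, 39.7 kcal/mol. Against that cost stands an electronic interaction energy of -42.1 kcal/mol between the two distorted partners at the transition state at B3LYP-D3(BJ)/def2-SVP in the gas phase. Across the whole step, the calculation has a reaction energy that comes to -8.3 kcal/mol in electronic energy between the minima at the two ends of the path at ωB97M-V/def2-TZVP//B3LYP-D3(BJ)/def2-SVP in the gas phase. At this level and between these minima, the step is more downhill than the forecaster's guess of close to thermoneutral. One count of the climb comes out as a barrier of 12.0 kcal/mol in electronic energy above the separated molecules at B3LYP-D3(BJ)/def2-SVP in the gas phase. The count these notes go by is a barrier of 29.7 kcal/mol in electronic energy above the complex of the two partners at ωB97M-V/def2-TZVP//B3LYP-D3(BJ)/def2-SVP in the gas phase. The blind forecast of 36.0 kcal/mol for the barrier in electronic energy above the complex of the two partners at ωB97M-V/def2-TZVP//B3LYP-D3(BJ)/def2-SVP in the gas phase was 6.3 kcal/mol too high.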